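`COC(=O)[C@@:4]12[C@@H](C)[C@H](Cl)[C@@H:6]([CH:5]=[CH:9]1)[O:8][C:1]2=O`

C4 carries a methyl ester group, and one of its ring neighbours carries a methyl group; C6 carries one hydrogen, and one of its ring neighbours carries a chlorine atom. The reaction as drawn is `COC(=O)[C@@:4]12[C@@H](C)[C@H](Cl)[C@@H:6]([CH:5]=[CH:9]1)[O:8][C:1]2=O>>COC(=O)[C:4]1=[CH:9][CH:5]=[CH:6][C@@H](Cl)[C@@H]1C.O=[C:1]=[O:8]`. As drawn, from left to right, this step is a retro-Diels-Alder loss of carbon dioxide from the bicyclic adduct of a 2-pyrone and an alkene.

The starting material, `COC(=O)[C@@:4]12[CH:9]=[CH:5][C@@H:6]([O:8][C:1]1=O)[C@@H](Cl)[C@@H]2C`, has two bridgeheads, C4 and C6, linked by three bridges of two atoms each. One bridge runs through C9 and C5, which share a double bond. Another runs through C1 and O8: C1 is bonded to C4 and also bears a carbonyl oxygen, and O8 is bonded to C6. The remaining bridge is the pair of saturated carbons that bear the methyl group and the chlorine atom. C4 has no hydrogen: its four bonds go to C1, to C9, to the methyl-bearing carbon and to the carbonyl carbon of the ester, which puts two carbonyl groups on this one atom.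

On the product side stand two separate molecules. The small one is `O=[C:1]=[O:8]`, carbon dioxide, built from C1, O8 and the carbonyl oxygen of C1. The other, `COC(=O)C1=CC=C[C@@H](Cl)[C@@H]1C`, is a carbon ring of six atoms with two double bonds and the ester group on it.

Two bonds break: C4-C1 breaks, which takes the carbonyl carbon off C4, and C6-O8 breaks, which takes the oxygen off C6. C4-C9 rises to a double bond, C5-C6 rises to a double bond and O8-C1 rises to a double bond, and C9-C5 drops to a single bond. The ester group now stands on C4, a carbon of a double bond, and the chlorine-bearing carbon now stands next to C6, a carbon of the other double bond.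

The comparison is of electronic energies in the gas phase; one set of geometries, optimised at B3LYP-D3(BJ)/def2-SVP, serves both levels; a reaction energy is the difference between the separate, relaxed molecules of the two sides. This step's reaction energy is -10.9 kcal/mol at B3LYP-D3(BJ)/def2-SVP and -18.3 kcal/mol at B3LYP-D3(BJ)/def2-TZVP, a shift of -7.4 kcal/mol. In this class, with 384 steps counted, shifts run from -7.5 kcal/mol to -6.2 kcal/mol in eight cases of ten, with a median of -6.7 kcal/mol; this step, one of those counted, lies inside that span. As to a further step of the class, the reaction energy at B3LYP-D3(BJ)/def2-TZVP is estimated as the one at B3LYP-D3(BJ)/def2-SVP less 6.7 kcal/mol, with a margin of 0.8 kcal/mol (how far the span above reaches from its median); such a margin covers the move from one level to the other and says nothing of the error left at the second. Worked on this step, -10.9 kcal/mol less 6.7 kcal/mol makes -17.6 kcal/mol, against -18.3 kcal/mol at B3LYP-D3(BJ)/def2-TZVP, a gap of 0.7 kcal/mol, inside the margin. On the same geometries the more reliable ωB97M-V/def2-TZVP gives this step a reaction energy of -8.0 kcal/mol.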